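Notes to self on a drawn pair: `C[B:7](C)[C@H:4]1[CH:8]=[CH:2][CH:9]=[C:5]1C1CC1>>C[B:7](C)[C@@H:8]1[CH:4]=[C:5](C2CC2)[CH:9]=[CH:2]1` and `C[B:7](C)[C@H:4]1[CH:8]=[CH:2][CH:9]=[C:5]1c1ccc(C#N)cc1>>C[B:7](C)[C@@H:8]1[CH:4]=[C:5](c2ccc(C#N)cc2)[CH:9]=[CH:2]1`.

One class holds both reactions shown: taken from left to right as drawn, either one is a [1,5]-sigmatropic shift of a boryl group around a cyclopentadiene ring.

One change separates the two structures: the group on C5 is a cyclopropyl ring in the cyclopropyl member and a 4-cyanophenyl ring in the 4-cyanophenyl member. Each group is joined to C5 through one of its ring carbons, and in the 4-cyanophenyl member the cyano group stands para to that carbon.

Left-hand side, in both members: a cyclopentadiene ring carrying a dimethylboryl group. Its boron, B7, is bonded to C4, the one ring carbon without a double bond. Right-hand side, in both members: an isomer with the same five-membered ring, where B7 is bonded to C8, now the one ring carbon without a double bond.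

Bond changes, which read identically for both members: B7-C8 forms and B7-C4 breaks. In the ring, C4-C5 rises to a double bond and C2-C9 rises to a double bond. C8-C2 drops to a single bond and C9-C5 drops to a single bond.

Where the changed group sits: on C5 on both sides, so it is attached to an atom whose ring bonds change, as C5 is one end of C4-C5 and of C9-C5. On the left-hand side, C5 is next to C4, the carbon holding B7. On the right-hand side, C4 stands between C5 and C8, the carbon holding B7, which puts the group further off from the boron-bearing carbon.

One definition serves both members: right-hand side less left-hand side, taken between the reactant and the product, each at its lowest located minimum; the same structures, those optimised in the gas phase, are used in both media; a difference of 1.0 kcal/mol or less is too close to call; above that, the lower reaction energy is the more negative or less positive one; the level B3LYP-D3(BJ)/def2-SVP and electronic energy are common to the four reaction energies.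

The cyclopropyl member has a reaction energy of 1.1 kcal/mol in the gas phase, the 4-cyanophenyl member one of 2.7 kcal/mol: a difference of 1.6 kcal/mol, and the cyclopropyl member lies lower.

In a conductor-like polarizable continuum model of toluene the cyclopropyl member shows a reaction energy of 1.2 kcal/mol, the 4-cyanophenyl member one of 2.9 kcal/mol: a difference of 1.7 kcal/mol, and the cyclopropyl member lies lower.

Run the 4-cyanophenyl member's reaction forwards and the cyclopropyl member's backwards, on paper: the energy of that exchange is the 4-cyanophenyl member's reaction energy less the cyclopropyl member's.

The shifts from the gas phase to the conductor-like model of toluene are +0.1 kcal/mol (the cyclopropyl member) and +0.2 kcal/mol (the 4-cyanophenyl member); the difference between the two changes by 0.1 kcal/mol, from +1.6 kcal/mol to +1.7 kcal/mol.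

The count for this class covers 65 pairs built from 50 reactions: the median shift of a reaction energy is 0.1 kcal/mol in size, the median change of a difference 0.2 kcal/mol; eight in ten differences change by 0.4 kcal/mol or less; a lower member is named in the gas phase in 47 pairs; in the conductor-like model of toluene that member stays lower in 46, gives way in none, and the call is too close in 1; this pair is part of that count.

If the pair is a new one of this class, take the difference in the conductor-like model of toluene to be its value in the gas phase: within 0.4 kcal/mol of that value eight times out of ten; the lower member stays the lower in 46 of 47 pairs that can be ranked; for a single reaction energy the median shift, 0.1 kcal/mol, is not above the 0.2 kcal/mol by which a difference changes; agreement between the two settings is counted; the accuracy of the continuum model is a separate matter.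

Held against that rule, this pair's difference changes by 0.1 kcal/mol, within the rule's 0.4 kcal/mol; and the cyclopropyl member keeps the lower reaction energy from the gas phase to the conductor-like model of toluene.

How often such an estimate holds was counted on some computed cases of the class; for further cases it may hold less often.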